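`CC1(C(F)F)C[C:9](=[O+:5][O-:3])C1`

Start with what the drawing gives a bench chemist. There is a four-membered carbon ring, and C9 is one of its atoms, with a methylene group on each side. The ring carbon across from C9 carries a methyl group and a difluoromethyl group. C9 is double-bonded to O5, which has the formal positive charge, and O5 is joined to O3, which has the formal negative charge. The step is `CC1(C(F)F)C[C:9](=[O+:5][O-:3])C1>>CC1(C(F)F)C[C:9]2(C1)[O:5][O:3]2`. C9-O3 forms, and C9-O5 drops to a single bond. The product has a three-membered ring of one carbon and two oxygens, and that carbon is also a member of the four-membered ring. Both formal charges are gone. As drawn, from left to right, this step is a closure of a carbonyl oxide to a dioxirane.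

The saddle point and the minima on both sides were optimised at B3LYP-D3(BJ)/def2-SVP, and every other level here is a single point on those geometries. How far does the barrier move at B3LYP-D3(BJ)/6-31G(d), and how far at B3LYP-D3(BJ)/def2-TZVP? What height does each level give? Here the level is B3LYP-D3(BJ)/def2-SVP in the gas phase, energies are told in electronic energy and a barrier is measured from the reactant at its lowest located minimum, save where something else is named.

The other two levels change the basis set and keep the rest of the name, so they can be taken one basis set after another. From B3LYP-D3(BJ)/def2-SVP to B3LYP-D3(BJ)/6-31G(d)//B3LYP-D3(BJ)/def2-SVP the barrier, counted from the reactant at its lowest located minimum, moves by 1.0 kcal/mol: the two values count as about the same; both barriers are in electronic energy in the gas phase. For the second basis set, from B3LYP-D3(BJ)/def2-SVP to B3LYP-D3(BJ)/def2-TZVP//B3LYP-D3(BJ)/def2-SVP the barrier, counted from the reactant at its lowest located minimum, falls by 1.2 kcal/mol; both barriers are in electronic energy in the gas phase. As for the height of the climb, on the geometries optimised at B3LYP-D3(BJ)/def2-SVP, the saddle point's and those of the minima on both sides, the barrier in electronic energy above the reactant at its lowest located minimum in the gas phase comes to 20.6 kcal/mol at B3LYP-D3(BJ)/def2-SVP, 19.6 kcal/mol at B3LYP-D3(BJ)/6-31G(d) and 19.4 kcal/mol at B3LYP-D3(BJ)/def2-TZVP.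

The other end of the path is a separate question: what does closing the ring do to the energy of the molecule overall? The calculation comes out with a -22.3 kcal/mol reaction energy between the reactant and the product, each at its lowest located minimum, in electronic energy at B3LYP-D3(BJ)/def2-SVP in the gas phase. Beside it stands a -22.8 kcal/mol reaction energy between the reactant and the product, each at its lowest located minimum, in electronic energy at B3LYP-D3(BJ)/6-31G(d)//B3LYP-D3(BJ)/def2-SVP in the gas phase. The third value is a -19.8 kcal/mol reaction energy between the reactant and the product, each at its lowest located minimum, in electronic energy at B3LYP-D3(BJ)/def2-TZVP//B3LYP-D3(BJ)/def2-SVP in the gas phase.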